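Seeing `[CH2:3]=[CH:6]CN(C)[CH:8]([OH:7])[OH:1]` next to `[CH3:3][CH:6]([OH:7])CN(C)[CH:8]=[O:1]`, the forecaster thought of a cyclic group transfer. It pictured the hydroxyl group on O7 passing from C8 to the inner alkene carbon C6 while H1 moved from O1 to the terminal carbon C3. As drawn, C3-H1 and C6-O7 form, O1-H1 and C8-O7 break, C8-O1 rises to a double bond and C6-C3 drops to a single bond. The reacting atoms H1, O1, C8, O7, C6 and C3 make a ring of six at the transition state.

How high would the barrier be? The forecaster reasoned that the nitrogen lone pair should help O7 to leave C8. It expected the gain of the amide carbonyl to trim the barrier as well. Against this, the forecaster argued that a carbon-oxygen single bond would have to be broken and that a hydrogen would have to go to an unactivated alkene carbon. The forecaster judged that such transfers across alkenes should be costly in the gas phase, and it thought that nothing here would change that.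

Where would the transition state lie? The forecaster reasoned that a step with so much driving force should not have a late saddle point. It also thought that proton transfer to carbon would be advanced there, so its guess was a central one. The forming C6-O7 bond was expected to be still long, and the breaking C8-O7 bond was expected to be stretched already.

Now the optimised geometry, beginning with the new carbon-oxygen bond. The saddle point has C6-O7 measuring 1.95 Å at the transition state, against C6-O7 measuring 1.40 Å at the product end of the path. The blind forecast of 2.05 Å for C6-O7 at the transition state is 0.10 Å longer than the calculated value and counts as a hit.

The bond that O7 gives up comes next. It starts with C8-O7 measuring 1.42 Å at the reactant end of the path and the saddle point shows C8-O7 measuring 1.60 Å at the transition state. On this distance, the forecast of 1.90 Å for C8-O7 is 0.30 Å longer than the calculated value.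

What of the hydrogen? The same structure has C3-H1 measuring 1.29 Å and O1-H1 measuring 1.38 Å. The saddle point carries a single imaginary frequency of 1266i cm-1; of the stretching of the four forming and breaking bonds in the imaginary mode, O1-H1 makes up 53%, and of the stretching of the four forming and breaking bonds in the imaginary mode, C3-H1 makes up 44%.

How far have the bonds come? Here bond orders are Wiberg bond orders in the IAO basis and charges are IAO charges, at B3LYP-D3(BJ)/def2-SVP. In these terms O1-H1 has covered 62% of the way to its product bond order at the transition state, and C8-O7 has covered 27% of the way to its product bond order. On average the four forming and breaking bonds stand at 47% of their change in bond order. As to the position of the saddle point, the blind forecast that the transition state would be central holds: the transition state is central.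

What remains is the energy. For it, the level is ωB97M-V/def2-TZVP//B3LYP-D3(BJ)/def2-SVP in the gas phase and the energies are given in electronic energy, unless something else is named; a barrier is counted from the minimum at the reactant end of the path. The product end of the path is reached with a reaction energy of -26.3 kcal/mol in electronic energy between the minima at the two ends of the path at ωB97M-V/def2-TZVP//B3LYP-D3(BJ)/def2-SVP in the gas phase. The climb to the saddle point comes out as a 56.9 kcal/mol barrier in electronic energy above the minimum at the reactant end of the path at ωB97M-V/def2-TZVP//B3LYP-D3(BJ)/def2-SVP in the gas phase. The blind forecast of 42.0 kcal/mol for the barrier in electronic energy above the minimum at the reactant end of the path at ωB97M-V/def2-TZVP//B3LYP-D3(BJ)/def2-SVP in the gas phase lies 14.9 kcal/mol under the calculated value.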